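In `O=[C:1]([CH:5]=[N+:4]=[N-:3])[CH2:9]CBr` the carbonyl carbon C1 stands between two carbons: the diazo carbon C5, which carries one hydrogen and the chain of N4 and N3, and the methylene carbon C9, which is joined to a second methylene carbon bearing the bromine. As drawn, N4 has a positive formal charge and N3 a negative one. The other side of the drawing has `[N:3]#[N:4]` and `O=[C:1]=[CH:5][CH2:9]CBr`. The step drawn here, read from left to right, is a Wolff rearrangement. One product is molecular nitrogen, in which N3 and N4 are joined by a triple bond in place of the double bond of the diazo group. The other is a ketene with the bromine at the end of its chain. Two bonds are gone, C5-N4 and C9-C1, and one is new, C9-C5. C1-C5 rises to a double bond. On the product side, C1 bears only the oxygen and C5, and C5 bears its hydrogen and C9.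

Only the level of the energy changes: the geometries are those of B3LYP-D3(BJ)/def2-SVP; each reaction energy is taken between the separate, relaxed molecules of the two sides; all energies are electronic energies in the gas phase. At M06-2X/def2-TZVP this step's reaction energy is -31.6 kcal/mol; at ωB97M-V/def2-TZVP it is -32.8 kcal/mol, a shift of -1.2 kcal/mol. In this class, with 110 steps counted, the same change of level shifts the reaction energy by -1.4 kcal/mol in the median, by -1.6 kcal/mol to -1.2 kcal/mol in eight of ten; among those counted, this step lies at the upper end of that span. As to a further step of the class, take 1.4 kcal/mol off its reaction energy at M06-2X/def2-TZVP to estimate the one at ωB97M-V/def2-TZVP, allowing 0.2 kcal/mol (how far the span above reaches from its median); the margin tells how well the one level can stand in for the other in this class, not how accurate either is. Worked on this step, -31.6 kcal/mol less 1.4 kcal/mol makes -33.0 kcal/mol; the value computed at ωB97M-V/def2-TZVP is -32.8 kcal/mol; the difference, 0.2 kcal/mol, is inside the margin.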